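`c1ccc(Oc2ccc[n:9][c:1]2[N:2]=[N+:8]=[N-:7])cc1`

A: The azide group sits on C1, and C1 is bonded to the ring nitrogen N9. The ring carbon on the other side of C1 carries the phenoxy oxygen, with the phenyl ring beyond it. In the azide group, N2 is the nitrogen attached to C1, N8 is the central nitrogen and N7 is the terminal one. The step as drawn is `c1ccc(Oc2ccc[n:9][c:1]2[N:2]=[N+:8]=[N-:7])cc1>>c1ccc(Oc2ccc[n:9]3[n:7][n:8][n:2][c:1]23)cc1`.

The step drawn here, read from left to right, is an azide-tetrazole ring closure.

B: What has to change between the left side and the right side?

A: N9-N7 forms, joining the terminal nitrogen of the azide group to the ring nitrogen. The product carries a five-membered ring of four nitrogens and one carbon, fused to the six-membered ring. The phenoxy group stays in its place on the six-membered ring in both structures.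

B: How high is the saddle point on the way there? And how does the number depend on the kind of energy quoted?

A: Barriers are counted from the reactant at its lowest located minimum; unless something else is named they are given in electronic energy, in the gas phase, at ωB97M-V/def2-TZVP//B3LYP-D3(BJ)/def2-SVP. On that footing, the closure faces a barrier in electronic energy above the reactant at its lowest located minimum at ωB97M-V/def2-TZVP//B3LYP-D3(BJ)/def2-SVP in the gas phase that comes to 20.3 kcal/mol.

B: Start adding terms. What comes with zero-point energy?

A: With that term, the closure faces a barrier in electronic energy with zero-point energy above the reactant at its lowest located minimum at ωB97M-V/def2-TZVP//B3LYP-D3(BJ)/def2-SVP in the gas phase that comes to 19.7 kcal/mol.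

B: And in enthalpy?

A: The enthalpy profile has a barrier in enthalpy above the reactant at its lowest located minimum at ωB97M-V/def2-TZVP//B3LYP-D3(BJ)/def2-SVP in the gas phase that comes to 19.1 kcal/mol.

B: Now free energy, with every vibration treated as harmonic.

A: The calculation gives a barrier in free energy (harmonic, 1 atm) above the reactant at its lowest located minimum at ωB97M-V/def2-TZVP//B3LYP-D3(BJ)/def2-SVP in the gas phase that comes to 20.6 kcal/mol.

B: What does the treatment of low modes after Grimme do?

A: It places each vibration's entropy between that of a harmonic oscillator and that of a free rotor, closer to the rotor the softer the vibration is, while zero-point energy and enthalpy stay harmonic. With this treatment, the step has a barrier in free energy (low modes after Grimme, 1 atm) above the reactant at its lowest located minimum at ωB97M-V/def2-TZVP//B3LYP-D3(BJ)/def2-SVP in the gas phase that comes to 20.4 kcal/mol.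

B: And what about the standard state?

A: The molar standard state brings a barrier in free energy (harmonic, 1 M) above the reactant at its lowest located minimum at ωB97M-V/def2-TZVP//B3LYP-D3(BJ)/def2-SVP in the gas phase that comes to 20.6 kcal/mol. Combined with the Grimme treatment, it brings a barrier in free energy (low modes after Grimme, 1 M) above the reactant at its lowest located minimum at ωB97M-V/def2-TZVP//B3LYP-D3(BJ)/def2-SVP in the gas phase that comes to 20.4 kcal/mol.

B: From where is all this counted? There is one molecule here, so there are no separated partners to consider.

A: Each of these barriers starts from the reactant at its lowest located minimum.

B: Is there a second starting point for the count?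

A: There is, and with it the closure faces a barrier in electronic energy above the minimum at the reactant end of the path at ωB97M-V/def2-TZVP//B3LYP-D3(BJ)/def2-SVP in the gas phase that comes to 20.3 kcal/mol.

B: Where does the step lead?

A: The closure shows a reaction energy of 1.4 kcal/mol in electronic energy between the minima at the two ends of the path at B3LYP-D3(BJ)/def2-SVP in the gas phase. It also shows a reaction energy of -4.2 kcal/mol in electronic energy between the minima at the two ends of the path at ωB97M-V/def2-TZVP//B3LYP-D3(BJ)/def2-SVP in the gas phase.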